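Which groups sit on the reacting atoms? In `[OH+]=C([C:8](C(F)(F)F)=[CH2:3])/[CH:2]=[CH:4]/F>>OC1=[CH:2][C@H:4](F)[CH2:3][C+:8]1C(F)(F)F`, C8 bears a trifluoromethyl group, C4 bears a fluorine and a hydrogen, C2 bears a hydrogen, and C3 is a methylene end with two hydrogens. C8 and C2 are both joined to one further carbon, and that carbon carries the oxygen.

The step drawn here, read from left to right, is a Nazarov cyclisation.

What is the reactant? It is a cation with one formal positive charge, drawn on the oxygen: a protonated ketone, with a hydrogen on the oxygen of its carbon-oxygen double bond. On each side of the carbonyl carbon stands an alkene. One alkene is C3-C8, with the methylene end as its outer carbon C3 and the trifluoromethyl group on its inner carbon C8. The other is C2-C4, with C2 as its inner carbon and the fluorine on its outer carbon C4.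

Which bonds change? The five carbons C3, C8, the carbonyl carbon, C2 and C4 form an open chain, and its two ends are C3 and C4. C3-C4 forms, and it is the one new bond. C3-C8 drops to a single bond. C2-C4 drops to a single bond.

What is new in the product? The molecule `OC1=[CH:2][C@H:4](F)[CH2:3][C+:8]1C(F)(F)F` has a five-membered ring of carbon atoms. On it, C4 is a stereocentre bearing the fluorine and a hydrogen, and C3 is a ring methylene. C8 bears the trifluoromethyl group and now holds the formal positive charge. The oxygen is a neutral hydroxyl group, on a ring carbon double-bonded to C2.

Electronic energies in the gas phase, barriers from the reactant at its lowest located minimum; both levels on geometries from B3LYP-D3(BJ)/def2-SVP. The barrier of this step: 25.1 kcal/mol at M06-2X/def2-TZVP; 24.3 kcal/mol at ωB97M-V/def2-TZVP; the move, -0.8 kcal/mol. In its class, 73 steps computed alike, the same change comes to -0.7 kcal/mol in the median and to between -1.6 kcal/mol and -0.3 kcal/mol in eight of ten: this step lies inside that span. Add the class's median to a barrier at M06-2X/def2-TZVP: in eight of ten or more of these steps the sum lay within 0.9 kcal/mol of the barrier at ωB97M-V/def2-TZVP; on a next step of the class allow for as much. For this step the sum is 24.4 kcal/mol and the barrier at ωB97M-V/def2-TZVP 24.3 kcal/mol: 0.1 kcal/mol apart, within the allowance; with nothing added the two barriers lie 0.8 kcal/mol apart; this step is itself among the 73 steps counted.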